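Here are the two molecules on the board, and I want you to look at them before anything else: the diene `Br[C:6]([CH:7]=[CH2:5])=[CH2:8]` and the aldehyde `FC(F)[CH:1]=[O:3]`. What sits on the atoms that will react? The bromine is on C6, an inner carbon of the diene, and C6 is bonded to C7 and to C8. C8 is a methylene end directly attached to that bromine-bearing carbon. C5 is the other methylene end, and it is bonded to C7, which carries a hydrogen. In the aldehyde, C1 carries the difluoromethyl group and a hydrogen, and it is double-bonded to O3.

What can these two partners do? The two ends of the diene can meet the two atoms of the carbonyl group, and you can pair them in two ways. Here is the meta pairing as drawn: `Br[C:6]([CH:7]=[CH2:5])=[CH2:8].FC(F)[CH:1]=[O:3]>>FC(F)[C@@H:1]1[CH2:8][C:6](Br)=[CH:7][CH2:5][O:3]1`. C8-C1 forms and C5-O3 forms. C6-C7 rises to a double bond while C5-C7, C6-C8 and C1-O3 drop to single bonds, and a ring of six atoms closes. Now the para pairing: `Br[C:6]([CH:7]=[CH2:5])=[CH2:8].FC(F)[CH:1]=[O:3]>>FC(F)[C@@H:1]1[CH2:5][CH:7]=[C:6](Br)[CH2:8][O:3]1`. This time C5-C1 forms and C8-O3 forms, the same double bonds drop to single bonds, and the ring again has six atoms, with C7-C6 as its double bond. Each pairing comes in an endo and an exo form, and that makes four paths: endo meta, exo meta, exo para and endo para. The endo meta path ends at `FC(F)[C@@H]1CC(Br)=CCO1` and the exo meta path at `FC(F)[C@H]1CC(Br)=CCO1`. These are mirror images, but the hand drawn is arbitrary: each path gives both enantiomers of its product. Both para paths end at `FC(F)[C@@H]1CC=C(Br)CO1`.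

What would you predict from the drawings alone? A forecaster tried exactly that. The forecaster reasoned that the bromine would act as a weak donor through its lone pairs. It thought that the two fluorines would make C1 strongly electrophilic. It reasoned that C8 would carry the larger share of electron density, and that C1 would prefer to bond there. O3 should then close onto C5, as in the meta paths. The forecaster argued that the para paths would mismatch the polarities and raise the barrier noticeably. It expected that both meta paths would lie below both para paths. The forecaster thought that the endo arrangement would offer a favourable contact between the difluoromethyl group and the diene. It expected that endo would lie slightly below exo within each pairing, with that gap smaller than the gap between meta and para.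

Unless the sentence names something else, read every energy as electronic energy at ωB97M-V/def2-TZVP on geometries from B3LYP-D3(BJ)/def2-SVP in the gas phase and every barrier as measured from the separated molecules. The four paths in turn: the blind forecast that the barriers would rise in the order the endo meta path, the exo meta path, the endo para path and the exo para path holds as far as the calculation tells them apart: in rising order of the barrier in electronic energy above the separated molecules at ωB97M-V/def2-TZVP//B3LYP-D3(BJ)/def2-SVP in the gas phase: the endo meta path, 19.0 kcal/mol, and the exo meta path, 19.0 kcal/mol, about the same; the endo para path, 20.8 kcal/mol, and the exo para path, 21.3 kcal/mol, about the same.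

Take the two meta paths as a pair. In the calculation, the barrier in electronic energy above the separated molecules at ωB97M-V/def2-TZVP//B3LYP-D3(BJ)/def2-SVP in the gas phase of the endo meta path and that of the exo meta path lie 0.0 kcal/mol apart, which counts as about the same. The exo meta path and the endo meta path lie too close to name a winner. Now bring in the para paths, each set against the exo meta path. Here the barrier in electronic energy above the separated molecules at ωB97M-V/def2-TZVP//B3LYP-D3(BJ)/def2-SVP in the gas phase of the exo para path lies 2.3 kcal/mol above that of the exo meta path. Alongside it, the barrier in electronic energy above the separated molecules at ωB97M-V/def2-TZVP//B3LYP-D3(BJ)/def2-SVP in the gas phase of the endo para path lies 1.8 kcal/mol above that of the exo meta path. Put all four paths on one scale and you have a range of 2.3 kcal/mol between the lowest and the highest value of the barrier in electronic energy above the separated molecules at ωB97M-V/def2-TZVP//B3LYP-D3(BJ)/def2-SVP in the gas phase in the series.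

Where along the way do the transition states stand? The charges are IAO charges and the bond orders are of Wiberg's kind, in the IAO basis, at B3LYP-D3(BJ)/def2-SVP. The transition state is early in all four paths. You can see this bond by bond. Begin with the meta pairing: C8-C1 stands at 47% of its change in bond order at the transition state of the endo meta path, and C5-O3 stands at 31% of its change in bond order. At the transition state of the endo meta path, C8-C1 is further along than C5-O3. Its sister path gives these values: C8-C1 stands at 46% of its change in bond order at the transition state of the exo meta path, and C5-O3 stands at 31% of its change in bond order.

In the para pairing you must swap the labels, with C5-C1 as the new carbon-carbon bond and C8-O3 as the new carbon-oxygen bond. Read them off: C5-C1 stands at 44% of its change in bond order at the transition state of the exo para path, and C8-O3 stands at 35% of its change in bond order. The endo partner comes next: C5-C1 stands at 46% of its change in bond order at the transition state of the endo para path, and C8-O3 stands at 34% of its change in bond order.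

What about the charges on the reacting atoms? Compare the two exo paths, and mind the swapped labels again. One of them shows C8 with a charge of -0.30 e at the transition state of the exo meta path, C5 with a charge of -0.13 e and C1 with a charge of 0.13 e. Beside these stands O3 with a charge of -0.44 e. The other shows C5 with a charge of -0.29 e at the transition state of the exo para path, C8 with a charge of -0.14 e and C1 with a charge of 0.12 e. Beside these stands O3 with a charge of -0.42 e.

One question remains: what do you get once the rings have closed? In rising order of the reaction energy in electronic energy between the separate, relaxed molecules of the two sides at ωB97M-V/def2-TZVP//B3LYP-D3(BJ)/def2-SVP in the gas phase: the endo meta path, -34.7 kcal/mol, and the exo meta path, -34.7 kcal/mol, and the endo para path, -34.6 kcal/mol, and the exo para path, -34.6 kcal/mol, about the same.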